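Look at what sits on the reacting atoms; you can read all of it from the drawing: `CCC[C:6]#[N+:1][S-:8].CC(=O)[C:3]#[CH:4]>>CCC[c:6]1[n:1][s:8][c:3](C(C)=O)[cH:4]1`. As drawn, from left to right, this step is a 1,3-dipolar cycloaddition of a nitrile sulfide to an alkyne.

What do you have on the left? The nitrile sulfide carries a propyl group on C6, and its formal charges are drawn as plus on N1 and minus on S8. Its partner is a terminal alkyne with a ketone at one end: C3 bears an acetyl group, and C4 bears a hydrogen. And on the right? There stands one neutral molecule, a five-membered ring holding one sulfur and one nitrogen, with a propyl group and an acetyl group as its two substituents.

Which atoms meet? Two bonds form. C6-C4 is a new bond, joining the propyl-bearing carbon to the carbon with the hydrogen. S8-C3 is a new bond, joining the sulfur to the acetyl-bearing carbon. And what is gone? No pair of atoms bonded on the left stands apart on the right. C6-N1 and C4-C3 are drawn as triple bonds on the left and as ring bonds on the right.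

The class is one in which two molecules become one; for both reaction energies the reactant side's energy is taken off the product side's: a difference between the separate, relaxed molecules of the two sides; everything here is at B3LYP-D3(BJ)/def2-SVP in the gas phase, the geometries and harmonic frequencies too; 298.15 K, every species an ideal gas at 1 atm. In electronic energy the reaction energy is -84.9 kcal/mol, in free energy -67.0 kcal/mol: this step's correction comes to +17.9 kcal/mol. By itself the entropy term is +14.8 kcal/mol: of two molecules' translation and rotation only one molecule's is left in the product; beside the entropy term stands +3.1 kcal/mol of zero-point energy and thermal enthalpy. Across all classes, over 22,021 computed steps in which two molecules become one (none larger than 28 non-hydrogen atoms), the middle one of the corrections is +18.1 kcal/mol; four in five stay between +16.1 kcal/mol and +19.7 kcal/mol; where no class is known, add 18.1 kcal/mol to the electronic reaction energy and keep a margin of 2.0 kcal/mol. That margin comes from the classes counted, most of them cycloadditions, and does not hold for every class: many steps that join two molecules add only about 15 kcal/mol. In this one class 396 steps are counted: median correction +17.4 kcal/mol, four fifths of them between +15.9 kcal/mol and +19.4 kcal/mol; this step's own correction lies inside that range. With the class known, add 17.4 kcal/mol to a further step's electronic reaction energy to get the one in free energy, with a margin of 2.0 kcal/mol (how far that range reaches from its median); it is the correction's spread that the margin measures: how accurate the reaction energy is at this level is another matter. For this step the count of molecules alone leads to -66.8 kcal/mol, the calculation to -67.0 kcal/mol: a gap of 0.2 kcal/mol, inside the count's margin of 2.0 kcal/mol. The class's rule, worked likewise: -84.9 kcal/mol plus 17.4 kcal/mol gives -67.5 kcal/mol, 0.5 kcal/mol from the computed -67.0 kcal/mol, inside the class's margin of 2.0 kcal/mol; on this step the rule by the count of molecules is the closer of the two.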